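`C/[N:2]=[N+:3](\C)[N-:9]C(=O)C(F)(F)F.C[CH:4]=[CH2:1]`

Straight off the drawing: N2 and N3 each carry a methyl group, N9 carries a carbonyl carbon that bears a trifluoromethyl group, C4 carries a methyl group and one hydrogen, and C1 is a methylene end with two hydrogens. The reaction as drawn is `C/[N:2]=[N+:3](\C)[N-:9]C(=O)C(F)(F)F.C[CH:4]=[CH2:1]>>C[N:2]1[N:3](C)[N:9](C(=O)C(F)(F)F)[C@@H:4](C)[CH2:1]1`. The step drawn here, read from left to right, is a 1,3-dipolar cycloaddition of an azimine to an alkene. On the left stand two molecules. `C/[N:2]=[N+:3](\C)[N-:9]C(=O)C(F)(F)F` is the azimine, an open chain of three nitrogens, N2, N3 and N9, with a double bond between N2 and N3, a formal positive charge on the middle atom N3 and a formal negative charge on N9. `[CH2:1]=[CH:4]C` is propene, whose double bond joins C4 and C1. On the right stands one molecule, `C[C@H:4]1[CH2:1][N:2](C)[N:3](C)[N:9]1C(=O)C(F)(F)F`, a saturated ring of five atoms, three nitrogens and two carbons, running N2, N3, N9, C4, C1 and back to N2. It is drawn with no formal charges. Two bonds are new on this side: N2-C1 closes the ring at the methylene end, and N9-C4 forms at the carbon with the methyl group. N2-N3 drops to a single bond, and C1-C4 drops to a single bond. C4 is a stereocentre in the ring, drawn with one configuration. A reaction energy is the difference between the separate, relaxed molecules of the two sides; one set of geometries, optimised at B3LYP-D3(BJ)/def2-SVP, serves both levels; electronic energies in the gas phase are used throughout. The reaction energy of this step is -49.9 kcal/mol at B3LYP-D3(BJ)/def2-SVP, -50.6 kcal/mol at ωB97M-V/def2-TZVP, a shift of -0.7 kcal/mol. For this class (232 counted steps), the median shift is -1.5 kcal/mol, with eight of ten between -2.9 kcal/mol and -0.2 kcal/mol; this step is among those counted and lies inside that span. For a further step of this class, take 1.5 kcal/mol off its reaction energy at B3LYP-D3(BJ)/def2-SVP to estimate the one at ωB97M-V/def2-TZVP; the margin is 1.4 kcal/mol, that span's farthest reach from its median; what the margin covers is the shift's spread among the counted steps, not the error of either level. Applied to this step, the rule turns -49.9 kcal/mol into -51.4 kcal/mol (less 1.5 kcal/mol); the calculation at ωB97M-V/def2-TZVP has -50.6 kcal/mol; the difference, 0.8 kcal/mol, is inside the margin.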